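What the forecaster could see: the structures, the bonds that change, the level, the medium and what was being asked. What it lacked was any number from the calculation: no energy, no distance, no bond order.

The step as drawn: `CCO[c:7]1[n:11][n:8][cH:1][n:3][n:9]1.[CH:10]#[CH:2]>>CCO[C@:7]12[N:11]=[N:8][C@H:1]([N:3]=[N:9]1)[CH:2]=[CH:10]2`.

As drawn, from left to right, this step is a Diels-Alder reaction of an azine with an alkyne.

Partner A is `CCO[c:7]1[n:11][n:8][cH:1][n:3][n:9]1`, which bears C1, N3, C7, N8, N9 and N11, and partner B is `[CH:10]#[CH:2]`, which bears C2 and C10.

Reading the drawing, the six-membered ring runs C7, N11, N8, C1, N3, N9 and back to C7. C7 carries the ethoxy group and C1 carries a hydrogen. C7-C10 and C1-C2 are the two new bonds, so C7 and C1 become the bridgeheads of a bicycle with three two-atom bridges: N11-N8, N9-N3 and C10-C2. All three bridges are drawn double. In the drawing, C7-N9, C7-N11, N3-C1 and N8-C1 each drop to a single bond, N9-N3 and N11-N8 each rise to a double bond, and C10-C2 goes from triple to double.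

The forecaster reasoned that the four nitrogens would leave the ring short of electrons, and that electrons would flow from partner B into the empty orbital of the ring. The ethoxy group on C7 was expected to donate into the ring and work against that flow. Partner B was expected to bring no help of its own. The forecaster inferred a figure for the barrier from those two points.

For the lengths, the forecaster reasoned that the ethoxy group would push the weight of the accepting orbital away from C7 and onto C1. C1 should therefore engage partner B more strongly. C1-C2 should then be the shorter forming bond and C7-C10 the longer one, and the forecaster assigned a length to each.

On the look of the saddle point, the forecaster reasoned that the ring would give up its stabilisation only late, and that the eventual loss of nitrogen would strongly stabilise what comes from the product. Both forming bonds should still be long compared with their final single-bond lengths. The forecaster concluded that the transition state would be early.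

Now the calculation, geometry to begin with. The optimised saddle point has a single imaginary frequency of 551i cm-1, and the path has a single stage.

At the ethoxy-bearing carbon the structure has a C7-C10 distance of 2.19 Å at the transition state. The forecast of 2.38 Å for C7-C10 turned out 0.19 Å too long.

The other forming bond comes out with a C1-C2 distance of 2.08 Å. The forecast of 2.15 Å for C1-C2 turned out 0.07 Å too long, which counts as a hit.

The product end of the path has a C7-C10 distance of 1.49 Å at the product end of the path and a C1-C2 distance of 1.49 Å. Next, the motion across the saddle point. Of the stretching of the two forming bonds in the imaginary mode, C7-C10 makes up 43%, and of the stretching of the two forming bonds in the imaginary mode, C1-C2 makes up 57%.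

How far have the bonds come? By bond order is meant the Wiberg bond order in the IAO basis, by charge the IAO charge, at B3LYP-D3(BJ)/def2-SVP. The saddle point carries a bond order of 0.30 for C7-C10 at the transition state and a bond order of 0.37 for C1-C2. C7-C10 has covered 29% of the way to its product bond order, and C1-C2 has covered 36% of the way to its product bond order. Around the ring and across partner B, the computed structure has a bond order of 1.63 for N9-N3, a bond order of 1.58 for N11-N8 and a bond order of 2.53 for C10-C2. The two forming bonds have made 33% of their change in bond order on average. The blind forecast that the transition state would be early holds: the saddle point is early.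

Energies come last in these notes, with the convention ahead of them: unless something else is named, barriers are counted from the separated molecules and given in electronic energy with zero-point energy, in the gas phase, at ωB97M-V/def2-TZVP//B3LYP-D3(BJ)/def2-SVP.

Start with what it costs to bend the two molecules into their saddle-point shapes. The electronic distortion energy of partner A at B3LYP-D3(BJ)/def2-SVP in the gas phase, 20.1 kcal/mol, is larger than that of partner B, 9.5 kcal/mol. The 20.1 kcal/mol of electronic energy to distort partner A, the 9.5 kcal/mol of electronic energy to distort partner B and the electronic interaction energy of -13.4 kcal/mol between them add up to the barrier of 16.2 kcal/mol in electronic energy above the separated molecules at B3LYP-D3(BJ)/def2-SVP in the gas phase.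

For the step as a whole, the calculation has a reaction energy of -32.6 kcal/mol in electronic energy with zero-point energy between the separate, relaxed molecules of the two sides at ωB97M-V/def2-TZVP//B3LYP-D3(BJ)/def2-SVP in the gas phase.

Now the height of the barrier across several methods. One set of structures, the saddle point and the minima on both sides as optimised at B3LYP-D3(BJ)/def2-SVP, gives a barrier in electronic energy with zero-point energy above the separated molecules in the gas phase of 17.4 kcal/mol at B3LYP-D3(BJ)/def2-SVP, 15.5 kcal/mol at B3LYP-D3(BJ)/6-31G(d), 13.8 kcal/mol at PBE0-D3(BJ)/def2-SVP, 23.7 kcal/mol at ωB97X-D/def2-TZVP and 21.4 kcal/mol at ωB97M-V/def2-TZVP. The blind forecast of 23.0 kcal/mol for the barrier in electronic energy with zero-point energy above the separated molecules at ωB97M-V/def2-TZVP//B3LYP-D3(BJ)/def2-SVP in the gas phase turned out 1.6 kcal/mol too high, which counts as a hit.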